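Start with the groups at the reacting atoms in `COC(C)(C)[CH:4]=[O+:3][BH-:8](C)C>>COC(C)(C)[CH2:4][O:3][B:8](C)C`: on the left, B8 carries two methyl groups and H8, while C4 carries one hydrogen of its own and a carbon that bears a methoxy group and two methyl groups. The step drawn here, read from left to right, is a hydride shift from boron to carbon in the Lewis adduct of a borane and a carbonyl compound. What is the molecule on the left, then? You are looking at one species with two formal charges: C4 is double-bonded to O3, O3 carries the formal plus charge and is bonded to B8, and B8 carries the formal minus charge and has four neighbours. And on the right? There you have one neutral molecule with no formal charge on any atom. B8 has three neighbours, O3 and two methyl carbons, and O3 has two, B8 and C4. C4 now carries two hydrogens, the former H8 and the one it had on the left. Which bonds are new, and which are gone? The H8-C4 bond is new, and the B8-H8 bond is gone. C4-O3 drops to a single bond. Electronic energies in the gas phase are used throughout; a reaction energy is the difference between the reactant and the product, each at its lowest located minimum; the geometries come from B3LYP-D3(BJ)/def2-SVP and stay the same at both levels. This step's reaction energy is -46.1 kcal/mol at B3LYP-D3(BJ)/def2-SVP and -44.6 kcal/mol at B3LYP-D3(BJ)/def2-TZVP; the shift is +1.5 kcal/mol. In this class, with 253 steps counted, the same change of level shifts the reaction energy by +1.1 kcal/mol in the median, by +0.3 kcal/mol to +1.5 kcal/mol in eight of ten; this step is among those counted and lies at the upper end of that span. As to a further step of the class, the class's rule gives that step's reaction energy at B3LYP-D3(BJ)/def2-TZVP as the one at B3LYP-D3(BJ)/def2-SVP plus 1.1 kcal/mol, allowing 0.8 kcal/mol (how far that span reaches from its median); it is the shift's spread that the margin measures: how near either level comes to the true value is another matter. This step by the rule: -46.1 kcal/mol plus 1.1 kcal/mol comes to -45.0 kcal/mol; at B3LYP-D3(BJ)/def2-TZVP the calculation gives -44.6 kcal/mol; the two values lie 0.4 kcal/mol apart, inside the margin.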